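Notes on this step, for later. What the forecaster could see: the structures, the bonds that change, the level, the medium and what was asked. What it could not see: any number from the calculation. The drawing it started from: `CC(=O)OC[C:1]#[C:2][CH2:9][O:3][S:5]c1ccccc1>>CC(=O)OC[C:1](=[C:2]=[CH2:9])[S@@:5](c1ccccc1)=[O:3]`.

The step drawn here, read from left to right, is a [2,3]-sigmatropic rearrangement of a propargylic sulfenate to an allenyl sulfoxide.

Reading the left side atom by atom: the acetoxymethyl group stands on C1, C1 and C2 are the two alkyne carbons, C9 is the methylene bonded to C2, O3 is bonded to C9, and S5 joins O3 to the phenyl ring. On the right, S5 is bonded to C1 and double-bonded to O3, and C1, C2 and C9 make up the allene, with C9 as its methylene end. The drawn changes to keep in mind: C1-S5 forms and C9-O3 breaks. The reacting atoms C1, C2, C9, O3 and S5 form a ring of five atoms at the transition state.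

The forecaster reasoned that the step should run strongly downhill. It argued that a sulfur-oxygen double bond and a carbon-sulfur bond would replace a weak sulfur-oxygen single bond and a carbon-oxygen bond. The forecaster concluded that a step with that much drive should have an early transition state. The bond C9-O3 would then be stretched only modestly beyond its normal length. The new bond C1-S5 should still be long, well beyond its final single-bond length. For the height of the climb, the forecaster assumed that sulfenates of this kind rearranged readily. It judged that the small ring would add little to the barrier. It expected a barrier a little under that of the allylic analogues because the alkyne should be the better acceptor for attack by sulfur.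

Now the calculation. For the energies, what follows is electronic energy at M06-2X/def2-TZVP on geometries from B3LYP-D3(BJ)/def2-SVP in the gas phase, with each barrier counted from the minimum at the reactant end of the path, wherever nothing else is named. How high is the climb? With the saddle point and the minima on both sides kept as optimised at B3LYP-D3(BJ)/def2-SVP, the barrier in electronic energy above the minimum at the reactant end of the path in the gas phase comes to 18.3 kcal/mol at B3LYP-D3(BJ)/def2-SVP, 14.6 kcal/mol at PBE0-D3(BJ)/def2-TZVP, 20.4 kcal/mol at ωB97M-V/def2-TZVP, 24.7 kcal/mol at ωB97X-D/def2-SVP and 22.0 kcal/mol at M06-2X/def2-TZVP. The blind forecast of 17.0 kcal/mol for the barrier in electronic energy above the minimum at the reactant end of the path at M06-2X/def2-TZVP//B3LYP-D3(BJ)/def2-SVP in the gas phase lies 5.0 kcal/mol under the calculated value.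

The step as a whole comes with a reaction energy of 0.1 kcal/mol in electronic energy between the minima at the two ends of the path at M06-2X/def2-TZVP//B3LYP-D3(BJ)/def2-SVP in the gas phase. The medium gets a quick check next, with one polar and one nonpolar continuum. Going from the gas phase to the SMD (solvation model based on density) continuum model of acetonitrile at B3LYP-D3(BJ)/def2-SVP, in electronic energy, moves the barrier, counted from the reactant at its lowest located minimum, by 0.6 kcal/mol: the two values count as about the same. Going from the gas phase to the SMD (solvation model based on density) continuum model of toluene at B3LYP-D3(BJ)/def2-SVP, in electronic energy, moves the barrier, counted from the reactant at its lowest located minimum, by 0.6 kcal/mol: the two values count as about the same. As for the course of the path, the path runs in one stage.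

On to the geometry, with the bond that breaks. The calculation starts it with C9-O3 at 1.43 Å at the reactant end of the path. Then comes C9-O3 at 1.94 Å at the transition state. The forecast of 1.95 Å for C9-O3 is 0.01 Å longer than the calculated value and counts as a hit.

Now the bond that forms, best read from its finished end, C1-S5 at 1.87 Å at the product end of the path. Back up the path stands C1-S5 at 2.32 Å at the transition state. The forecast of 2.45 Å for C1-S5 is 0.13 Å longer than the calculated value and counts as a hit.

A note on terms for the rest of these notes: bond orders are Wiberg bond orders in the IAO basis and charges are IAO charges, at B3LYP-D3(BJ)/def2-SVP. The forming and the breaking bond carry a bond order of 0.37 for C1-S5 at the transition state and a bond order of 0.43 for C9-O3. Around the ring stand a bond order of 1.45 for C2-C9, a bond order of 1.14 for O3-S5 and a bond order of 2.29 for C1-C2. For the charges, sulfur and its oxygen are the atoms to compare along the path. The calculation pairs S5 with a charge of 0.34 e at the reactant end of the path with S5 with a charge of 0.73 e at the transition state. On the oxygen the pair is O3 with a charge of -0.49 e at the reactant end of the path and O3 with a charge of -0.67 e at the transition state.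

How far have the two bonds come? C1-S5 has made 48% of its change in bond order, and C9-O3 has made 55% of its change in bond order. On average the two forming and breaking bonds stand at 51% of their change in bond order. On the position of the saddle point along the path, the blind forecast that the transition state would be early does not hold: this is a central transition state. By experiment this kind of rearrangement runs downhill, even where a calculation makes it uphill: in solution, propargylic sulfenates as a rule turn wholly into the allenyl sulfoxides.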